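The two reactants, `C=[C:9]([CH:6]=[O:7])[CH:8]=O` and `C=[C:9]([CH:6]=[O:7])[C:8](=O)O`, share a skeleton. C9 carries a terminal methylene group, the aldehyde carbon C6 with its oxygen O7, and a second carbonyl carbon, C8. In the products, `C=[C:9]=[CH:6][O:7][CH:8]=O` and `C=[C:9]=[CH:6][O:7][C:8](=O)O`, C8 sits on O7. Written with labels, the hydrogen member is `C=[C:9]([CH:6]=[O:7])[CH:8]=O>>C=[C:9]=[CH:6][O:7][CH:8]=O`.

Which bonds change? C8-O7 forms and C9-C8 breaks. C9-C6 rises to a double bond and C6-O7 drops to a single bond. The four reacting atoms C9, C6, O7 and C8 make up a ring of four at the saddle point.

Where does the one change sit? It sits on C8, the atom that exchanges its bond to C9 for a bond to O7. In the hydrogen member C8 bears a hydrogen and is a formyl carbon; in the hydroxy member it bears a hydroxy group and is the carbon of a carboxylic acid.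

What does this do to the barrier, to the two bonds at C8, and to the energy of the product side? For the energies a convention is needed: energies are given in electronic energy at B3LYP-D3/TZVP in the gas phase, unless something else is named, and a barrier is counted from the reactant as the data set optimised it on its own. The energies are the RGD1 data set's own, at B3LYP-D3/TZVP; the set assigned each saddle point to its reaction with a trained classifier and reports no path followed from any of them at a DFT level; bond orders and charges are ours, at B3LYP-D3(BJ)/def2-SVP on the data set's geometries.

How high are the two barriers? The calculation gives this: from the hydrogen member to the hydroxy member the barrier in electronic energy at B3LYP-D3/TZVP in the gas phase (above the reactant as the data set optimised it on its own) goes up by 18.1 kcal/mol, from 57.1 kcal/mol to 75.2 kcal/mol.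

How are the bonds at the saddle point judged? Throughout, bond orders are Wiberg bond orders in the IAO basis, at B3LYP-D3(BJ)/def2-SVP on the data set's geometries.

The varied group stands on C8, and C8 leaves C9. How does the breaking bond compare in the two members? By the calculation, the share of its change in bond order that C9-C8 has made at the transition state of the hydrogen member, 59%, and the share of its change in bond order that C8-C9 has made at the transition state of the hydroxy member, 60%, are about the same.

What of the new bond from C8 to O7? Here the share of its change in bond order that C8-O7 has made at the transition state of the hydrogen member, 53%, and that at the transition state of the hydroxy member, 57%, are about the same.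

And the two bonds averaged? The calculation finds that the mean share of their change in bond order that the two forming and breaking bonds have made at the transition state of the hydrogen member, 56%, and that at the transition state of the hydroxy member, 59%, are about the same, and the transition state is central in both members.

How evenly do the bonds change in each member? On that measure, the synchronicity at the transition state of the hydrogen member, 0.94, and that at the transition state of the hydroxy member, 0.97, are about the same.

What remains is the energy between the two sides of each reaction, where the calculation finds that the reaction energy in electronic energy at B3LYP-D3/TZVP in the gas phase (between the molecules of the two sides, each as the data set optimised it on its own) for the hydrogen member, 16.1 kcal/mol, is lower than that for the hydroxy member, 24.5 kcal/mol.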